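`O=C[C:7]#[N+:6][S-:8].CC/[CH:2]=[CH:1]/C=O`

Two bonds have to be made, C7-C1 and S8-C2, in the reaction `O=C[C:7]#[N+:6][S-:8].CC/[CH:2]=[CH:1]/C=O>>CC[C@@H:2]1[S:8][N:6]=[C:7](C=O)[C@H:1]1C=O`. The step drawn here, read from left to right, is a 1,3-dipolar cycloaddition of a nitrile sulfide to an alkene.

C1-C2 drops to a single bond, and C7-N6 is drawn triple on the left and double on the right.

Read the partners atom by atom. One partner is a chain of three atoms, S8, N6 and C7, with a formal negative charge on S8 and a formal positive charge on N6; C7 carries a formyl group. The other partner is an alkene: C1 carries a formyl group, C2 an ethyl group, and the double bond between them is drawn with these two groups trans. C7 is joined to C1 and S8 to C2, so a ring closes. The drawn product holds a five-membered ring of three carbons, one nitrogen and one sulfur. In that ring N6 stands between S8 and C7. Both formyl groups stay on it, on C7 and C1, and the ethyl group stays on C2. C1 and C2 are drawn with a defined configuration in the product, so the step makes two stereocentres.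

For the path itself, barriers are counted from the complex of the two partners; unless something else is named they are given in electronic energy, in the gas phase, at B3LYP-D3(BJ)/def2-SVP. The charges are IAO charges and the bond orders are of Wiberg's kind, in the IAO basis.

How far apart do C7 and C1, and S8 and C2, stand on the climb? 24% into the stretch of the path in which the bonds change, the electronic energy at B3LYP-D3(BJ)/def2-SVP in the gas phase stands at 8.6 kcal/mol above the complex of the two partners; C7-C1 is 2.46 Å long (bond order 0.11), S8-C2 is 2.85 Å long (0.15).

Where does the transition state lie? The transition state lies at 40% of the stretch of the path in which the bonds change. Judged by how far the bond changes have come, the transition state is early.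

How high is that saddle point? The calculation gives a barrier of 10.5 kcal/mol in electronic energy above the complex of the two partners at B3LYP-D3(BJ)/def2-SVP in the gas phase. Beside it stands a barrier of 12.8 kcal/mol in electronic energy above the complex of the two partners at ωB97M-V/def2-TZVP//B3LYP-D3(BJ)/def2-SVP in the gas phase.

The path has a single stage. Beyond the transition state, the same pairs of atoms are the ones to look at, C7 with C1 and S8 with C2. 76% into the stretch of the path in which the bonds change, the electronic energy at B3LYP-D3(BJ)/def2-SVP in the gas phase stands at 6.1 kcal/mol below the complex of the two partners; C7-C1 is 1.72 Å long (bond order 0.80), S8-C2 is 2.39 Å long (0.70).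

The point at 76% of that stretch is not the path's end: its energy stands 22.8 kcal/mol above the minimum at the product end of the path. For the step as drawn, the calculation finds a reaction energy in electronic energy between the minima at the two ends of the path at B3LYP-D3(BJ)/def2-SVP in the gas phase that comes to -28.9 kcal/mol. For steps of this kind the more reliable ωB97M-V/def2-TZVP puts the reaction energy about 10 kcal/mol lower than B3LYP-D3(BJ)/def2-SVP does, which would make it about -39 kcal/mol for this step.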